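As drawn, `COC(=O)[C:5]1=[C:9](c2ccc(C#N)cc2)[O:8][C:3](=[O:7])[C:4]1=[O:2]>>COC(=O)[C:5]([C:9](c1ccc(C#N)cc1)=[O:8])=[C:4]=[O:2].[C-:3]#[O+:7]` places a methyl ester group on C5 and, on C9, a phenyl ring with a cyano group para to the bond to C9. As drawn, from left to right, this step is a loss of carbon monoxide from a furan-2,3-dione to an alpha-oxoketene. The left side is a single molecule, `COC(=O)[C:5]1=[C:9](c2ccc(C#N)cc2)[O:8][C:3](=[O:7])[C:4]1=[O:2]`, whose oxygen-containing ring has five members: four carbons and one oxygen. Within that ring, C3 and C4 are neighbouring carbonyl carbons, with O7 double-bonded to C3 and O2 double-bonded to C4; O8 bridges C3 and C9, and C4 is joined to C5, which shares the ring's double bond with C9. The right side holds two molecules. One is the open-chain `COC(=O)[C:5](=[C:4]=[O:2])[C:9](=[O:8])c1ccc(C#N)cc1`, in which the five-membered ring is gone and the phenyl ring stands on a ketone carbon, C9. The other is `[C-:3]#[O+:7]`, carbon monoxide, made up of C3 and O7 alone, with a formal negative charge on C3 and a formal positive charge on O7. Two bonds break, O8-C3 and C3-C4, and C3 leaves the ring with O7 still attached. No bond is drawn between atoms that are unbonded on the left. O8-C9 rises to a double bond, the ketone carbonyl on C9. C5-C9 drops to a single bond. C4-C5 rises to a double bond, and C5, C4 and O2 make up the ketene unit, with C4 doubly bonded to both neighbours. C3-O7 rises to a triple bond. The energies are electronic, in the gas phase; the geometries come from B3LYP-D3(BJ)/def2-SVP and stay the same at both levels; a reaction energy is the difference between the separate, relaxed molecules of the two sides. At B3LYP-D3(BJ)/def2-SVP this step's reaction energy is 20.5 kcal/mol; at ωB97M-V/def2-TZVP it is 10.7 kcal/mol: the reaction energy shifts by -9.8 kcal/mol. Within the class, over 350 counted steps, shifts run from -8.7 kcal/mol to -6.3 kcal/mol in eight cases of ten, with a median of -8.0 kcal/mol; this step, one of those counted, lies under that span. As to a further step of the class, the reaction energy at ωB97M-V/def2-TZVP is estimated as the one at B3LYP-D3(BJ)/def2-SVP less 8.0 kcal/mol, allowing 1.7 kcal/mol, as far as that span reaches from the median; the margin is on the shift between the two levels alone, not on how accurate either level is. For this step the rule yields 20.5 kcal/mol less 8.0 kcal/mol, that is 12.5 kcal/mol; the value computed at ωB97M-V/def2-TZVP is 10.7 kcal/mol, 1.8 kcal/mol away, outside the margin.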